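How far along its path does the saddle point of this step lie, and does the step go with its class?

Let us start with the drawing and with the groups that sit on the reacting atoms: `[BH3-:3][NH3+:6].CC(C)[CH:8]=[O:4]>>[BH2:3][NH2:6].CC(C)[CH2:8][OH:4]`. As drawn, from left to right, this step is a transfer of two hydrogens from an amine borane to a carbonyl group.

Take the amine borane on the left. No carbon group sits on B3 or on N6. Each of these two atoms bears three hydrogens and its bond to the other, with H3 among the hydrogens on B3 and H6 among those on N6. As drawn, B3 carries a formal negative charge and N6 a formal positive one.

Now the carbonyl partner, which is an aldehyde. C8 bears one hydrogen and is doubly bonded to O4. Its remaining bond goes to an isopropyl group, a carbon that carries two methyl groups. O4 bears no hydrogen and is bonded to C8 alone.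

With the groups in place, we can read off the changes. Two molecules go in and two come out. H3 moves from boron to carbon: B3-H3 breaks and H3-C8 forms. H6 moves from nitrogen to oxygen: H6-N6 breaks and H6-O4 forms. Two bonds form and two break, and C8-O4 drops to a single bond in the same step.

Look next at the right-hand side. C8 is now a methylene carbon, bearing the former H3 and its original hydrogen, with the isopropyl group on one side and O4 on the other. O4 bears the former H6, which makes it a hydroxyl group, and the aldehyde has become an alcohol. B3 and N6 stay joined, each with two hydrogens, and the formal charges of the left-hand side are gone. B3-N6 is drawn as a single line on both sides of the arrow.

The isopropyl group stands in no bond that changes. Neither do the two other hydrogens on B3, the two other hydrogens on N6, or the hydrogen that C8 bears from the start. The four bonds to watch are H6-O4, H3-C8, H6-N6 and B3-H3.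

Energies are electronic, at B3LYP-D3(BJ)/def2-SVP in the gas phase, counted from the complex of the two partners; how far a bond has come means the share made of its change in Wiberg bond order between the path's two ends. 10.3 kcal/mol is the barrier, -14.7 kcal/mol the reaction energy. The saddle point has H6-O4 at 1.34 Å (bond order 0.31), H3-C8 at 1.41 Å (bond order 0.41), H6-N6 at 1.16 Å (bond order 0.58) and B3-H3 at 1.36 Å (bond order 0.54). There the four forming and breaking bonds have come 37% of their way on the mean; in its class, 97 steps computed alike, the median is 38% and eight of ten lie between 35% and 41%: this step lies inside that span. Cut in two at their median reaction energy, -15.3 kcal/mol, these steps part so: the more downhill half has its saddle points at a median of 38%, the other half at 39%: in this class the two halves do not part clearly; this step is of the less downhill half. The 87 classes computed alike, cut in three by their median reaction energies: in the most downhill third (-107.9 kcal/mol to -31.5 kcal/mol) the classes' saddle points lie at a median of 27%, in the middle third at 39%, in the third at the uphill end (-9.5 kcal/mol to +39.7 kcal/mol) at 51%; this step's class, at -15.3 kcal/mol, is of the middle third; for related steps textbooks know this direction, the more downhill the earlier the saddle point, as the Hammond postulate.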